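Start with the ring as drawn: `N#CC[C:8]1=[CH:5][CH2:3][O:1][S@:2](=O)[CH2:4]1`. Going round it, the six ring atoms are O1, S2, C4, C8, C5 and C3. S2 also carries a second oxygen outside the ring. That is the sulfinyl group, and S2 is a stereocentre as drawn. O1 has C3 as its neighbour, a plain methylene, and S2 has C4, another methylene. The ring double bond joins C5 and C8. C5 bears one hydrogen. C8 bears the one substituent on the carbon part of the ring, a cyanomethyl group, and neither the cyano group nor its methylene is touched in the reaction as drawn.

That reaction is `N#CC[C:8]1=[CH:5][CH2:3][O:1][S@:2](=O)[CH2:4]1>>N#CC[C:8]([CH:5]=[CH2:3])=[CH2:4].O=[S:2]=[O:1]`. C4-S2 breaks and C3-O1 breaks in the same step. C8-C5 drops to a single bond, C4-C8 rises to a double bond and C5-C3 rises to a double bond. O1-S2 gains double-bond character, and the oxygen outside the ring stays on S2 as the second oxygen of the product. What leaves is sulfur dioxide, `O=S=O`, and what remains is the diene `[CH2:3]=[CH:5][C:8](=[CH2:4])CC#N`. C3 and C4 end up as its two methylene ends, C5 and C8 as its two inner carbons, with the cyanomethyl group still on C8.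

Both paths break the same bonds. They go by the names endo and exo. Two questions come from the drawing: how high does each path go, and how do the two transition states differ?

From these structures the forecaster reasoned that the two paths would differ only in the orientation of the sulfinyl group. The forecaster pictured the sulfinyl oxygen over the growing diene on the endo path. That oxygen should interact weakly but favourably with the diene there. On the exo path the sulfur lone pair would sit over the diene and would gain nothing comparable. The forecaster judged that the cyanomethyl group on C8 would tell the two paths apart only slightly. The forecaster expected that the endo path would have the lower barrier. The gap should be small because that interaction would be small and the two arrangements should otherwise be much alike.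

The level is ωB97M-V/def2-TZVP//B3LYP-D3(BJ)/def2-SVP in the gas phase and the energies are given in electronic energy, unless something else is named; a barrier is counted from the reactant at its lowest located minimum. The blind forecast that the endo path would have the lower barrier holds: the barrier in electronic energy above the reactant at its lowest located minimum at ωB97M-V/def2-TZVP//B3LYP-D3(BJ)/def2-SVP in the gas phase on the endo path, 23.7 kcal/mol, is lower than that on the exo path, 28.3 kcal/mol. On the size of the margin, the blind forecast of 1.5 kcal/mol for the gap by which the endo path would lie below the other, both barriers taken in electronic energy above the reactant at its lowest located minimum at ωB97M-V/def2-TZVP//B3LYP-D3(BJ)/def2-SVP in the gas phase, came out 3.1 kcal/mol too small.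

The barrier in electronic energy above the reactant at its lowest located minimum at ωB97M-V/def2-TZVP//B3LYP-D3(BJ)/def2-SVP in the gas phase of the endo path lies 4.6 kcal/mol below that of the exo path. The endo path is favoured over the exo path, of the paths computed. Both paths end in the same two molecules, and their energies can be set side by side. The reaction energy in electronic energy between the separate, relaxed molecules of the two sides at ωB97M-V/def2-TZVP//B3LYP-D3(BJ)/def2-SVP in the gas phase on the exo path, 8.8 kcal/mol, and that on the endo path, 8.8 kcal/mol, are about the same. A second pair of barrier figures stands beside these: the barrier in electronic energy above the reactant at its lowest located minimum at B3LYP-D3(BJ)/def2-SVP in the gas phase on the endo path, 19.4 kcal/mol, is lower than that on the exo path, 22.7 kcal/mol.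

Now to the transition states, to see what the two paths share. On both, the reacting atoms form a ring of six atoms: C3, O1, S2, C4, C8 and C5. For the bond changes, the bond orders are of Wiberg's kind, in the IAO basis, at B3LYP-D3(BJ)/def2-SVP. The transition state is central in both paths. The two paths are about the same in the C3-O1 distance and the mean share of their change in bond order that the two breaking bonds have made, all at the transition state.

Next come the distances themselves, one path at a time. The endo path shows 2.23 Å for C4-S2 and 1.98 Å for C3-O1 at the endo transition state. The exo path has 2.33 Å for C4-S2 and 1.97 Å for C3-O1 at the exo transition state.

Now for what sets the two apart. The synchronicity at the endo transition state, 0.92, is smaller than that at the exo transition state, 0.98. C4-S2 at the endo transition state, 2.23 Å, is shorter than that bond at the exo transition state, 2.33 Å.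

Does the barrier go along with the C4-S2 distance at the transition state?

In this pair the lower barrier in electronic energy above the reactant at its lowest located minimum at ωB97M-V/def2-TZVP//B3LYP-D3(BJ)/def2-SVP in the gas phase goes with the shorter C4-S2 distance at the transition state.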